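The reactant `CC(C)(C)Oc1cc[n:7][c:9]([N:8]=[N+:4]=[N-:2])c1` is a pyridine ring with two groups on it: ring nitrogen N7 bears no substituent, its neighbour C9 carries the azido chain N8, N4, N2, and a tert-butoxy group stands on the ring carbon para to N7. On the other side of the step stands `CC(C)(C)Oc1cc[n:7]2[c:9](c1)[n:8][n:4][n:2]2`. As drawn, from left to right, this step is an azide-tetrazole ring closure.

In the reactant the chain is open: N8 is bonded to C9 and to N4, N4 carries a formal positive charge, and the terminal atom N2 carries a formal negative charge and has N4 as its only partner. N7-N2 is the new bond on the product side, and it closes a ring. No bond is gone. The new ring has five members, four nitrogens and one carbon, and it shares N7 and C9 with the six-membered ring. N7, bonded to two ring atoms in the reactant, has three partners in the product: C9, its other ring carbon and N2. The product is written with no formal charges. C9-N8, drawn single in the reactant, gains double-bond character in the product.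

All energies are electronic energies in the gas phase; by reaction energy is meant the difference between the reactant and the product, each at its lowest located minimum; both levels are run on one set of geometries, from B3LYP-D3(BJ)/def2-SVP. The reaction energy of this step is 2.0 kcal/mol at B3LYP/def2-SVP, 1.3 kcal/mol at B3LYP-D3(BJ)/def2-SVP: a shift of -0.7 kcal/mol. Among the 401 steps counted for this class, the shift has its median at -0.8 kcal/mol; -1.2 kcal/mol to -0.3 kcal/mol holds eight of ten; this step is among those counted and lies inside that span. As to a further step of the class, take 0.8 kcal/mol off the value at B3LYP/def2-SVP, and the result estimates that step's reaction energy at B3LYP-D3(BJ)/def2-SVP; 0.5 kcal/mol is the margin, that span's farthest reach from its median; it is the shift's spread that the margin measures: how near either level comes to the true value is another matter. Worked on this step, 2.0 kcal/mol less 0.8 kcal/mol makes 1.2 kcal/mol; at B3LYP-D3(BJ)/def2-SVP the calculation gives 1.3 kcal/mol; the difference, 0.1 kcal/mol, is inside the margin. With the geometries unchanged, a better level, ωB97M-V/def2-TZVP, gives this step a reaction energy of -4.4 kcal/mol. In electronic energy the step is therefore downhill, not uphill.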